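Two bonds form in `O=[C:8]=[CH:5]Cl.CC(C)OC[CH:6]=[O:2]>>CC(C)OC[C@H:6]1[C@@H:5](Cl)[C:8](=O)[O:2]1`: the new bonds are C5-C6 and C8-O2. In the same step, C5-C8 drops to a single bond and C6-O2 drops to a single bond.

As drawn, from left to right, this step is a [2+2] cycloaddition of a ketene with a carbonyl compound to a beta-lactone.

Take the ketene, `O=[C:8]=[CH:5]Cl`, as a working chemist reads it. It is a chain of oxygen, C8 and C5, joined by two double bonds. C8 stands in the middle of that chain and carries nothing beyond its two double-bonded neighbours. C5 is the end carbon, and it bears one chlorine and one hydrogen.

The aldehyde, `CC(C)OC[CH:6]=[O:2]`, brings the other two reacting atoms. C6 is the carbonyl carbon, double-bonded to O2, and it bears one hydrogen and a methylene group. O2 has no other neighbour. The methylene group is joined to an ether oxygen, and that oxygen carries an isopropyl group. The ether oxygen therefore stands two bonds away from C6 and takes no part in the bond changes.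

Now the product, `CC(C)OC[C@H:6]1[C@@H:5](Cl)[C:8](=O)[O:2]1`. It contains a four-membered ring of three carbons and one oxygen. Walking around that ring from the chlorine-bearing carbon, the atoms run C5, C6, O2, C8 and back to C5. The ketene oxygen stays on C8 as a carbonyl oxygen outside the ring, and its double bond to C8 is untouched. C8 now carries this carbonyl oxygen and the ring oxygen O2, which makes it an ester carbon.

The substituents stay where they started. C5 keeps its chlorine and its hydrogen, and C6 keeps its hydrogen and the isopropoxymethyl chain. The chlorine-bearing carbon and the chain-bearing carbon are now direct neighbours in the ring. Both C5 and C6 are stereocentres in the product as drawn, and neither is a stereocentre in the reactants.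

Counted from the complex of the two partners, the energies are electronic, at B3LYP-D3(BJ)/def2-SVP in the gas phase; how far a bond has come is measured by the share made of its change in Wiberg bond order from end to end of the path. 22.0 kcal/mol is the barrier, -34.4 kcal/mol the reaction energy. The saddle point has C5-C6 at 2.51 Å (bond order 0.30) and C8-O2 at 1.55 Å (bond order 0.66). 47%: so far, on the mean, the two forming bonds have come at the saddle point; over 342 steps of the class, computed alike, the median is 34%, and the middle eight tenths run from 29% to 41%: this step lies over the upper end of that span. Up to a reaction energy of -30.7 kcal/mol, their median, these steps make up the more downhill half, with saddle points at a median of 32%; the other half at 36%: 4 points apart, the more downhill half the less far along, but step by step the tie is weak (a correlation of +0.33 between reaction energy and progress; under +0.50): in this class the two halves do not part clearly; this step is of the more downhill half. Three classes computed alike, in the order of their median reaction energies, each with that median and with the median of how far the bonds have come at its saddle points: a 1,3-dipolar cycloaddition of a nitrile ylide to an alkyne, 46 steps: -91.5 kcal/mol, 16%; this step's class, 342 steps: -30.7 kcal/mol, 34%; a [2+2] cycloreversion of a beta-lactam to an alkene and an isocyanate, 34 steps: +13.8 kcal/mol, 66%. In this step's class the bonds have come within 7 points of the class's median in eight of ten or more of the steps: so much to allow for on a next step of the class.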